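The first thought on seeing the structures would be of the tertiary carbon that carries the selenium. The step is drawn as `COC[CH2:1][C:8](C)(C)[Se@@:2](C)=[O:7]>>COC[CH:1]=[C:8](C)C.C[Se:2][OH:7]`. The step drawn here, read from left to right, is a selenoxide syn elimination. In the reactant, C8 carries two methyl groups and Se2, while C1 carries a methoxymethyl chain and H1. Se2 also bears a methyl group and O7. The drawing marks three changes: H1-O7 forms, H1-C1 breaks and C8-Se2 breaks. Between the two carbons, C1-C8 rises to a double bond, while at selenium Se2-O7 drops to a single bond.

The forecaster reasoned that a step inside one molecule would carry no heavy entropic cost. It argued that the tertiary carbon would weaken the bond to selenium, and it expected the trisubstituted alkene to be well stabilized. The forecaster concluded that these features would bring the barrier down somewhat. For the transition state, the forecaster expected the carbon-selenium bond to stretch only moderately. It also expected the carbon-hydrogen bond to lengthen only in part. The forecaster concluded that these partial changes in an exergonic step would mean an early transition state.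

The energies come next, and here the level is PBE0-D3(BJ)/def2-TZVP//B3LYP-D3(BJ)/def2-SVP in the gas phase, energies are told in free energy (low modes after Grimme, 1 M) and a barrier is measured from the minimum at the reactant end of the path, save where something else is named. Between the two ends of the step, the calculation has a reaction energy of -5.6 kcal/mol in free energy (low modes after Grimme, 1 M) between the minima at the two ends of the path at PBE0-D3(BJ)/def2-TZVP//B3LYP-D3(BJ)/def2-SVP in the gas phase. The optimised saddle point carries a single imaginary frequency of 957i cm-1. Separating it from the reactant is a barrier that comes to 16.1 kcal/mol in free energy (low modes after Grimme, 1 M) above the minimum at the reactant end of the path at PBE0-D3(BJ)/def2-TZVP//B3LYP-D3(BJ)/def2-SVP in the gas phase. The blind forecast of 18.0 kcal/mol for the barrier in free energy (low modes after Grimme, 1 M) above the minimum at the reactant end of the path at PBE0-D3(BJ)/def2-TZVP//B3LYP-D3(BJ)/def2-SVP in the gas phase was 1.9 kcal/mol too high, which counts as a hit.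

The geometry of the saddle point can now be taken bond by bond. At the carbon that gives up the hydrogen, the computed structures have an H1-C1 distance of 1.10 Å at the reactant end of the path and then an H1-C1 distance of 1.31 Å at the transition state. The forecast of 1.35 Å for H1-C1 was 0.04 Å too long, which counts as a hit. At the carbon that gives up the selenium, they have a C8-Se2 distance of 2.07 Å at the reactant end of the path and then a C8-Se2 distance of 2.57 Å at the transition state. The forecast of 2.35 Å for C8-Se2 was 0.22 Å too short. The hydrogen's new partner appears with an H1-O7 distance of 1.31 Å, set against an H1-O7 distance of 0.97 Å at the product end of the path. Within the motion of the saddle point itself, of the stretching of the three forming and breaking bonds in the imaginary mode, H1-O7 makes up 53%. For the carbon-hydrogen bond in that same motion, of the stretching of the three forming and breaking bonds in the imaginary mode, H1-C1 makes up 46%. For the bond to selenium, of the stretching of the three forming and breaking bonds in the imaginary mode, C8-Se2 makes up 0%.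

The electronic description comes next, and the charges are IAO charges and the bond orders are of Wiberg's kind, in the IAO basis, at B3LYP-D3(BJ)/def2-SVP. Selenium begins with a charge of 1.03 e on Se2 at the reactant end of the path and then carries a charge of 0.65 e on Se2 at the transition state. Its carbon neighbour begins with a charge of -0.07 e on C8 at the reactant end of the path and then carries a charge of 0.07 e on C8 at the transition state. The saddle point has H1-C1 with a bond order of 0.51, H1-O7 with a bond order of 0.38 and C8-Se2 with a bond order of 0.39. The link between the two carbons of the alkene appears as C1-C8 with a bond order of 1.29.

The remaining question is where on the path this structure stands. H1-O7 stands at 44% of its change in bond order. H1-C1 stands at 46% of its change in bond order. C8-Se2 stands at 50% of its change in bond order. The three forming and breaking bonds have made 47% of their change in bond order on average. The blind forecast that the transition state would be early does not hold: the saddle point is central.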